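`C[C:8]#[N+:6][C-:2](c1cccc([N+](=O)[O-])c1)[CH:4]=[CH2:5]>>C[C:8]1=[N:6][C:2](c2cccc([N+](=O)[O-])c2)=[CH:4][CH2:5]1`

`CO[C-:2]([CH:4]=[CH2:5])[N+:6]#[C:8]C>>CO[C:2]1=[CH:4][CH2:5][C:8](C)=[N:6]1`

As drawn, from left to right, either reaction is a 1,5-electrocyclisation of a C-vinyl nitrile ylide.

The single change between the two structures is the group on C2: a 3-nitrophenyl ring in the 3-nitrophenyl member, attached through a ring carbon, and a methoxy group in the methoxy member, attached through its oxygen. In each reactant an open chain runs through C5, C4, C2, N6 and C8. C5 is a terminal methylene, doubly bonded to C4; C4 carries one hydrogen and is singly bonded to C2. C2 bears the formal negative charge and N6 the formal positive charge. N6 is triply bonded to C8, and C8 carries a methyl group.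

In both reactions one bond forms, C8-C5, and it joins the two ends of that chain; no bond breaks as drawn. C2-C4 rises to a double bond, and C4-C5 drops to a single bond. The link between N6 and C8 is drawn as a double bond in both products. The varied group stands on C2, the middle atom of the chain. C2 is no partner in the new bond: it lies two bonds from C5 on one side and two bonds from C8 on the other, and its bond to C4 is one of those that changes.

Each product is a neutral five-membered ring with a single nitrogen atom. In that ring C5 is a methylene, C8 keeps its methyl group, and C2 keeps the varied group.

The geometries come from B3LYP-D3(BJ)/def2-SVP for both kinds of energy, the harmonic frequencies from the same level; the zero of both barriers is the reactant at its lowest located minimum; gaps of 1.0 kcal/mol or less are left uncalled; all barriers here come from one level, B3LYP-D3(BJ)/def2-SVP, in the gas phase; the zero-point-corrected energy is the electronic energy plus the zero-point energy of the harmonic vibrations.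

In electronic energy the barrier is 11.7 kcal/mol for the 3-nitrophenyl member and 10.1 kcal/mol for the methoxy member; the gap is 1.6 kcal/mol, and the lower barrier is the methoxy member's.

The 3-nitrophenyl member's barrier stands at 11.2 kcal/mol and the methoxy member's at 9.8 kcal/mol in the zero-point-corrected energy; the gap is 1.4 kcal/mol, and the lower barrier is the methoxy member's.

Going from electronic energy to the zero-point-corrected energy, the barrier of the 3-nitrophenyl member moves by -0.5 kcal/mol, that of the methoxy member by -0.3 kcal/mol; with its sign, as the methoxy member's barrier less the 3-nitrophenyl member's, the gap reads -1.6 kcal/mol and then -1.4 kcal/mol: a move of 0.2 kcal/mol.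

With 112 pairs of 98 reactions of this class counted, the same change of the kind of energy moves a barrier by 0.4 kcal/mol in the median and a pair's gap by 0.1 kcal/mol, sizes without sign; eight of ten gaps move by 0.3 kcal/mol or less; of the 57 pairs whose gap is called in electronic energy, the order is kept in the zero-point-corrected energy by 54, turned round by none and too close to call for 3; the count holds this pair too.

When a further pair of the class is taken up, the gap in electronic energy stands for the gap in the zero-point-corrected energy, give or take 0.3 kcal/mol in eight cases of ten; the barriers themselves move at least twice as far: 0.4 kcal/mol in the median against 0.1 kcal/mol; these numbers are on the change of the kind of energy alone, not on how true the harmonic treatment is.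

Worked on this pair: a move of 0.2 kcal/mol, within the 0.3 kcal/mol that eight of ten keep; and the order stands: the lower barrier is the methoxy member's in electronic energy and in the zero-point-corrected energy.

How often such an estimate holds was counted on some computed cases of the class; for further cases it may hold less often.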